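`C[Si](C)(C)O[C:7]1=[CH:6][C@@H:4](C)[S:9](=O)(=O)[CH2:2]1>>C[Si](C)(C)O[C:7](/[CH:6]=[CH:4]/C)=[CH2:2].O=[S:9]=O`

`C[C@H:4]1[CH:6]=[C:7](C(=O)C(F)(F)F)[CH2:2][S:9]1(=O)=O>>C/[CH:4]=[CH:6]/[C:7](C(=O)C(F)(F)F)=[CH2:2].O=[S:9]=O`

Each of the two reactions drawn here, read from left to right, is a cheletropic loss of sulfur dioxide from a 3-sulfolene to a diene.

One group on one ring carbon separates the two structures: C7 carries a trimethylsiloxy group in the trimethylsiloxy member and a trifluoroacetyl group in the trifluoroacetyl member. In the trimethylsiloxy member an oxygen links C7 to the silicon. In the trifluoroacetyl member C7 is bonded to a ketone carbon, and that carbon carries the trifluoromethyl group. Each reactant is a five-membered ring holding one sulfur atom. The ring runs from C2 through S9, C4, C6 and C7 back to C2. S9 carries two oxygens, C4 bears a methyl group, C6 and C7 share the ring double bond, and C2 is a methylene.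

Both members change in the same way. C4-S9 and C2-S9 break, and no new bond to another atom forms. C4-C6 rises to a double bond, C7-C2 rises to a double bond, and C6-C7 drops to a single bond. The changed group sits on C7, which keeps all its neighbours and stands next to C2, an atom that loses its bond to sulfur. The products are sulfur dioxide and an open-chain diene, with a methylene end at C2, the group still on C7 and the methyl group on C4.

At 1.0 kcal/mol or less a gap counts as too close to call; the numbers compared are electronic energies in the gas phase; no structure is optimised anew for either level: the geometries are those of B3LYP-D3(BJ)/def2-SVP; the two barriers have the same kind of zero: the reactant at its lowest located minimum.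

At B3LYP/def2-SVP one finds a barrier of 15.4 kcal/mol for the trimethylsiloxy member and of 18.8 kcal/mol for the trifluoroacetyl member; the gap is 3.4 kcal/mol, and the lower barrier is the trimethylsiloxy member's.

The barriers at B3LYP-D3(BJ)/def2-SVP are 15.1 kcal/mol for the trimethylsiloxy member and 19.4 kcal/mol for the trifluoroacetyl member: the trimethylsiloxy member has the lower barrier, by 4.3 kcal/mol.

Set against B3LYP/def2-SVP, B3LYP-D3(BJ)/def2-SVP moves the trimethylsiloxy member's barrier by -0.3 kcal/mol and the trifluoroacetyl member's by +0.6 kcal/mol; the gap, the trifluoroacetyl member's barrier less the trimethylsiloxy member's, goes from +3.4 kcal/mol to +4.3 kcal/mol: a move of 0.9 kcal/mol.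

For the 438 pairs counted in this class, which 294 reactions make up, the median size of a barrier's move is 0.6 kcal/mol, that of a gap's move 0.5 kcal/mol; 1.1 kcal/mol or less is the move of eight gaps in ten; of the 287 pairs whose gap is called at B3LYP/def2-SVP, the order at B3LYP-D3(BJ)/def2-SVP is the same in 233, the reverse in none and too close to call in 54; this pair is among those counted.

Turning to a further pair of the class, what the gap is at B3LYP/def2-SVP serves as the estimate at B3LYP-D3(BJ)/def2-SVP, and eight of ten stay within 1.1 kcal/mol of that; against a gap's 0.5 kcal/mol, a barrier's own median move is 0.6 kcal/mol: more, but not twice as much; none of these numbers says how accurate either level is.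

Worked on this pair: a move of 0.9 kcal/mol, within the allowance of 1.1 kcal/mol; and the order stands: the lower barrier is the trimethylsiloxy member's at B3LYP/def2-SVP and at B3LYP-D3(BJ)/def2-SVP.

How often such an estimate holds was counted on some computed cases of the class; for further cases it may hold less often.

With the geometries unchanged, a better level, ωB97M-V/def2-TZVP, gives barriers of 29.4 kcal/mol for the trimethylsiloxy member and 33.1 kcal/mol for the trifluoroacetyl member.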